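The groups at the reacting atoms can be read off the reaction as drawn, `[BH3-:4][NH3+:8].C[C:9](c1ccoc1)=[O:5]>>[BH2:4][NH2:8].C[C@H:9](c1ccoc1)[OH:5]`. As drawn, from left to right, this step is a transfer of two hydrogens from an amine borane to a carbonyl group. The molecule `[BH3-:4][NH3+:8]` is ammonia borane, in which boron atom B4 is bonded to nitrogen atom N8. B4 bears H4 and two further hydrogens, and N8 bears H8 and two further hydrogens. As drawn, B4 carries a formal negative charge and N8 a formal positive charge. The other molecule, `C[C:9](=[O:5])c1ccoc1`, is a ketone with no formal charges. Its carbonyl carbon C9 is double-bonded to O5 and bears a methyl group and a furan ring. This ring has five members, one of them an oxygen, and it is attached through a carbon that has no bond to the ring oxygen. Neither C9 nor O5 bears a hydrogen. Of the hydrogens on the amine borane, one on each heavy atom takes part. Two bonds break, B4-H4 and H8-N8, and two bonds form, H4-C9 and H8-O5. H4 thus passes from boron to carbon, and H8 passes from nitrogen to oxygen. C9-O5 drops to a single bond. The methyl group and the furan ring keep all their bonds. In the alcohol `C[C@@H:9]([OH:5])c1ccoc1`, C9 now bears the former H4 and four different groups surround it, drawn in one configuration, while O5 bears the former H8 as a hydroxyl group. In `[BH2:4][NH2:8]`, B4 and N8 each bear two hydrogens, and the formal charges are gone. Counted from the separated molecules: electronic energies, gas phase, geometries from B3LYP-D3(BJ)/def2-SVP throughout. This step's barrier reads 3.7 kcal/mol at B3LYP-D3(BJ)/def2-SVP and 7.2 kcal/mol at B3LYP-D3(BJ)/def2-TZVP, a move by +3.5 kcal/mol. That move has a median of +3.6 kcal/mol in its class (41 steps computed alike) and runs from +3.1 kcal/mol to +4.0 kcal/mol in eight of ten: this step lies inside that span. In eight of ten or more of these steps the class's median, added to the barrier at B3LYP-D3(BJ)/def2-SVP, gave the barrier at B3LYP-D3(BJ)/def2-TZVP to within 0.5 kcal/mol: on a next step of the class computed alike allow for that much. On this step itself 3.7 kcal/mol with the median added gives 7.3 kcal/mol, 0.1 kcal/mol from the 7.2 kcal/mol at B3LYP-D3(BJ)/def2-TZVP: within that allowance; with nothing added the two barriers lie 3.5 kcal/mol apart; this step is one of the 41 steps counted.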